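The 4-pyridyl member: `O=[C:8]1[CH2:6][C@H:3](c2ccncc2)[O:7]1>>O=[C:8]=[O:7].c1cc([CH:3]=[CH2:6])ccn1`. The methoxycarbonyl member: `COC(=O)[C@H:3]1[CH2:6][C:8](=O)[O:7]1>>COC(=O)[CH:3]=[CH2:6].O=[C:8]=[O:7]`.

Taken from left to right as drawn, the one reaction is a loss of carbon dioxide from a beta-lactone ([2+2] cycloreversion to an alkene) and so is the other.

The single change between the two structures is the group on C3: a 4-pyridyl ring in the 4-pyridyl member, a methoxycarbonyl group in the methoxycarbonyl member. On the left-hand side of each reaction stands one molecule, a four-membered ring of C3, C6, C8 and O7, with a carbonyl oxygen outside the ring on C8. On the right-hand side stand two molecules: carbon dioxide, which holds C8 and O7, and an alkene, which holds C3 and C6. The bonds C6-C8 and C3-O7 break, and the four-membered ring is gone. C6-C3 rises to a double bond, and O7-C8 rises to a double bond. The changed group therefore stands directly on an atom whose bonds change. On the left-hand side, that atom is the ring carbon bonded to O7 and C6; on the right-hand side, it is the alkene carbon double-bonded to C6, the methylene end. The group's own atom bonded to C3 is a ring carbon opposite the ring nitrogen in the 4-pyridyl member and the carbonyl carbon in the methoxycarbonyl member, each next to C3.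

Reaction energies are ranked with their signs, the more negative being the lower, and not ranked at 1.0 kcal/mol or less apart; neither the kind of energy nor the level changes: each number is an electronic reaction energy at B3LYP-D3(BJ)/def2-SVP; either member's reaction energy is a difference between the separate, relaxed molecules of the two sides: right-hand side less left-hand side; in the solvent model no structure is relaxed again: reactants and products stand as optimised in the gas phase. In the gas phase, -11.8 kcal/mol is computed as the reaction energy of the 4-pyridyl member, -13.9 kcal/mol as that of the methoxycarbonyl member: a difference of 2.1 kcal/mol, and the methoxycarbonyl member lies lower. Taken in a conductor-like polarizable continuum model of acetonitrile, the reaction energy is -9.1 kcal/mol in the 4-pyridyl member's case and -11.2 kcal/mol in the methoxycarbonyl member's, so that the methoxycarbonyl member lies 2.1 kcal/mol lower. On paper, the methoxycarbonyl member's reaction forwards and the 4-pyridyl member's backwards add up to an exchange, whose energy is the methoxycarbonyl member's reaction energy less the 4-pyridyl member's. The 4-pyridyl member's reaction energy shifts by +2.7 kcal/mol between the gas phase and the conductor-like model of acetonitrile; the methoxycarbonyl member's shifts by +2.7 kcal/mol: the difference stays at -2.1 kcal/mol, the same to the tenth. For 196 pairs from 106 reactions of the class, by size, reaction energies shift by 2.7 kcal/mol in the median and differences change by 0.6 kcal/mol; eight in ten differences change by no more than 1.0 kcal/mol; ranking is possible in the gas phase for 140 pairs: in the conductor-like model of acetonitrile the ranking comes out the same in 120, opposite in none, too close to call in 20; this pair was itself counted. Given a further pair from this class, the difference in the conductor-like model of acetonitrile can be put equal to the one in the gas phase, a rule that is off by 1.0 kcal/mol or less eight times out of ten; of the 140 ranked pairs the ranking survives in 120; the 0.6 kcal/mol of a difference compares with 2.7 kcal/mol for a reaction energy on its own: at least double; agreement between the two settings is counted; the accuracy of the continuum model is a separate matter. The rule holds exactly here: the difference is the same to the tenth at both settings; the methoxycarbonyl member stays the lower member, in the gas phase and in the conductor-like model of acetonitrile.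

How often such an estimate holds was counted on some computed cases of the class; for further cases it may hold less often.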